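How high is the barrier of this step, and what margin belongs to a further step of the same class?

Start at the reacting atoms and read what sits on them in the reaction as drawn: `Clc1ccccc1-c1cccc[n:4]1.[CH2:9]1[O:1][O:3]1>>Clc1ccccc1-c1cccc[n+:4]1[O-:1].[CH2:9]=[O:3]`.

The step drawn here, read from left to right, is an oxidation of a pyridine at nitrogen to its N-oxide by a dioxirane.

The pyridine is the molecule that contains the chlorine. Its ring nitrogen, N4, bears no hydrogen and no substituent, and two ring carbons stand beside it. One of these carries a hydrogen. The other carries a phenyl ring through a single bond between the two rings, and that phenyl ring has its chlorine on the carbon right beside the link. The reacting nitrogen therefore has the aryl substituent on a directly neighbouring carbon.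

The dioxirane is a three-membered ring of C9, O1 and O3. C9 is a methylene carbon that bears two hydrogens and is bonded to both oxygens. The two oxygens are bonded to each other through O1-O3, and neither carries anything beyond its two ring bonds.

One bond forms and two break. N4-O1 forms, linking the pyridine nitrogen to one of the two ring oxygens. O1-O3 breaks, and O1-C9 breaks, which opens the three-membered ring. O3-C9 rises to a double bond.

On the right, N4 bears a formal plus charge and O1, bonded to N4 alone, a formal minus charge, while C9 and O3 make up formaldehyde.

One level throughout, B3LYP-D3(BJ)/def2-SVP, geometries and harmonic frequencies included; 298.15 K, ideal gases at 1 atm each; in this class two molecules meet at the saddle point; each barrier is taken from the separated molecules. A Gibbs free energy of activation adds to the electronic barrier the changes in zero-point energy, thermal enthalpy and, times minus the temperature, entropy. In electronic energy the barrier is 8.4 kcal/mol, in free energy 19.2 kcal/mol: this step's correction comes to +10.8 kcal/mol. The entropy term alone comes to +10.8 kcal/mol: at the saddle point two molecules move as one unit, and free motion has turned into vibration. 33 steps counted for the class: a median correction of +11.9 kcal/mol, four in five between +9.9 kcal/mol and +12.5 kcal/mol; this step's correction lies inside that range. The electronic barrier of a further step, raised by 11.9 kcal/mol, estimates the barrier in free energy; the margin, 2.0 kcal/mol, was enough for at least four in five counted steps. Applied here the rule yields 20.3 kcal/mol, the calculation 19.2 kcal/mol; that leaves 1.1 kcal/mol, which is inside the margin.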